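`C/[C:9](C(=[OH+])[CH:2]=[CH2:4])=[CH:3]\C(F)(F)F`

Which bonds have to be made and broken, among C4-C3, C4-C2 and C9-C3, as you read `C/[C:9](C(=[OH+])[CH:2]=[CH2:4])=[CH:3]\C(F)(F)F>>C[C:9]1=C(O)[CH+:2][CH2:4][C@@H:3]1C(F)(F)F` from left to right? As drawn, from left to right, this step is a Nazarov cyclisation. Now take the reactant apart. What is it? It is a cation with one formal positive charge, and in the drawing that charge stands on the oxygen, which carries a hydrogen and a double bond to a central carbon. That carbon has two arms. On one side sits C2, bearing one hydrogen and doubly bonded to C4, a methylene end. On the other side sits C9, bearing a methyl group and doubly bonded to C3, and C3 bears one hydrogen and the trifluoromethyl group. Count along the backbone from C4 through C2, the central carbon and C9 to C3, and you have a chain of five carbons with C4 and C3 at its two ends. So what has to happen? C4-C3 forms, and that joins the two ends. C4-C2 drops to a single bond. C9-C3 drops to a single bond. Nothing in the chain breaks: C4-C3 is the one new bond. What do you have on the right, in `C[C:9]1=C(O)[CH+:2][CH2:4][C@@H:3]1C(F)(F)F`? You have a five-membered carbon ring. C4 is now a ring methylene between C2 and C3. C3 carries its hydrogen and trifluoromethyl group as a stereocentre, and C2, with its one hydrogen, carries the formal positive charge. C9 keeps its methyl group and has a double bond to the central carbon, which now bears a hydroxyl group. On geometries from B3LYP-D3(BJ)/def2-SVP throughout: electronic energies in the gas phase, with barriers from the reactant at its lowest located minimum. 14.2 kcal/mol at B3LYP-D3(BJ)/def2-SVP, 14.4 kcal/mol at ωB97M-V/def2-TZVP: this step's barrier moves by +0.2 kcal/mol between the two. Eight of ten of the 130 steps of its class computed alike show a move between -3.5 kcal/mol and +0.6 kcal/mol, with a median of -1.2 kcal/mol: this step lies inside that span. The barrier at B3LYP-D3(BJ)/def2-SVP with the class's median added came within 2.3 kcal/mol of the barrier at ωB97M-V/def2-TZVP in eight of ten or more of these steps: allow for as much on a next step of the class. On this step itself 14.2 kcal/mol with the median added gives 13.0 kcal/mol, 1.4 kcal/mol from the 14.4 kcal/mol at ωB97M-V/def2-TZVP: within that allowance; without the median added the miss is 0.2 kcal/mol; this step is itself among the 130 steps counted.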